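Look at the groups around the reacting atoms in this reaction: `Fc1cccc([C:6]#[N+:1][N-:8][C:2]2=[C:7]([CH3:10])CCC2)c1>>Fc1cccc(/[CH:6]=[N:1]/[N:8]=[C:2]2/CCC[C:7]2=[CH2:10])c1`. C6 carries a phenyl ring with a fluorine meta to it, and C10 is the carbon of a methyl group on C7. The step drawn here, read from left to right, is a [1,6] shift of hydrogen from a methyl group, cis to the dipole on the far carbon of the vinyl group, to the nitrile carbon of an N-vinyl nitrile imine, giving an azine. This shift is one of two rival steps of this nitrile imine, and this calculation does not show it to beat the other, ring closure to a 4H-pyrazole.

What is the molecule on the left? C6 is triple-bonded to N1, N1 carries a formal positive charge, and N8 beside it carries a formal negative charge. N8 is joined to C2, and C2 is double-bonded to C7. The carbocycle of this molecule is a five-membered ring with one double bond. C2 and C7 are neighbours in that ring, and C10 stands outside it, with H10 among its three hydrogens. What does C6 hold on this side? It has no hydrogen, and the aryl ring is its one substituent.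

Which bonds are new on the right, and which are gone? H10-C6 forms and H10-C10 breaks: H10 passes from C10 to C6. What else differs in the drawing? C10-C7 rises to a double bond, and C10 is now a methylene end outside the ring, with two hydrogens. C7-C2 drops to a single bond. C2-N8 rises to a double bond. N1-C6, a triple bond on the left, is a double bond on the right. The product carries no formal charges, and its chain of C6, N1, N8 and C2 runs double, single, double. C6 now holds the former H10, the aryl ring and N1.

Reaction energies are differences between the reactant and the product, each at its lowest located minimum; the geometries come from B3LYP-D3(BJ)/def2-SVP and stay the same at both levels; electronic energies in the gas phase are used throughout. At M06-2X/def2-TZVP this step's reaction energy is -24.0 kcal/mol; at ωB97M-V/def2-TZVP it is -28.9 kcal/mol, a shift of -4.9 kcal/mol. Over 99 counted steps of this class, shifts run from -5.1 kcal/mol to -2.9 kcal/mol in eight cases of ten, with a median of -3.7 kcal/mol; this step, one of those counted, lies inside that span. As to a further step of the class, the estimate of the reaction energy at ωB97M-V/def2-TZVP is the value at M06-2X/def2-TZVP less 3.7 kcal/mol; 1.4 kcal/mol is the margin (how far that span reaches from its median); it is the shift's spread that the margin measures: how near either level comes to the true value is another matter. This step by the rule: -24.0 kcal/mol less 3.7 kcal/mol comes to -27.7 kcal/mol, where ωB97M-V/def2-TZVP gives -28.9 kcal/mol, a gap of 1.2 kcal/mol, inside the margin; the rule aside, 4.9 kcal/mol separates the value at M06-2X/def2-TZVP from the value at ωB97M-V/def2-TZVP.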